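`C/[C:8](=[N:4]/[H])[CH2:7]O[C:2](O)=[O:9]`

Student: What does the barrier of this fragmentation come to when the level of theory is changed?

Tutor: Begin with the bonds. C7-C2 forms and O9-H4 forms, while C7-C8 breaks and N4-H4 breaks. Now place these on the reactant `C/[C:8](=[N:4]/[H])[CH2:7]O[C:2](O)=[O:9]`. The imine carbon C8 carries a methyl group, the nitrogen N4 with its hydrogen H4, and the methylene carbon C7. C7 is joined through an oxygen to the carbonate carbon C2, and C2 bears a hydroxyl group and the carbonyl oxygen O9. Let us go through the changes one at a time. H4 leaves N4 and lands on O9. C7 lets go of C8 and attaches to C2. C7 and C2 are already linked by an oxygen, so the new bond closes a small ring of three atoms, and the product is `O[C:2]1([OH:9])O[CH2:7]1`, with two hydroxyl groups on C2. In the same step C2-O9 drops to a single bond and C8-N4 rises to a triple bond. What remains of the imine part is `C[C:8]#[N:4]`, in which the methyl group still stands on C8. At the saddle point the reacting atoms N4, H4, O9, C2, C7 and C8 form a ring of six atoms.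

Two things are open. How high is the barrier of such a step? And how much does the number move when only the level is changed?

A word on how the comparison is built. The saddle point and the minima on both sides were optimised once, at B3LYP-D3(BJ)/def2-SVP, and each other level is a single point on those structures. One convention comes before any energy: barriers are counted from the minimum at the reactant end of the path; unless something else is named they are given in electronic energy, in the gas phase, at B3LYP-D3(BJ)/def2-SVP.

Now the barriers, level by level: with the saddle point and the minima on both sides kept as optimised at B3LYP-D3(BJ)/def2-SVP, the barrier in electronic energy above the minimum at the reactant end of the path in the gas phase comes to 77.9 kcal/mol at B3LYP-D3(BJ)/def2-SVP, 78.3 kcal/mol at B3LYP/def2-SVP, 76.9 kcal/mol at M06-2X/def2-TZVP and 79.8 kcal/mol at ωB97M-V/def2-TZVP.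

The reaction energies deserve a paragraph of their own. At the geometry's own level the calculation finds a reaction energy of 39.5 kcal/mol in electronic energy between the minima at the two ends of the path at B3LYP-D3(BJ)/def2-SVP in the gas phase. Leaving out the dispersion term yields a reaction energy of 37.8 kcal/mol in electronic energy between the minima at the two ends of the path at B3LYP/def2-SVP//B3LYP-D3(BJ)/def2-SVP in the gas phase. Next comes a reaction energy of 32.5 kcal/mol in electronic energy between the minima at the two ends of the path at M06-2X/def2-TZVP//B3LYP-D3(BJ)/def2-SVP in the gas phase. The fourth level in the series has a reaction energy of 34.8 kcal/mol in electronic energy between the minima at the two ends of the path at ωB97M-V/def2-TZVP//B3LYP-D3(BJ)/def2-SVP in the gas phase.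

Then the shifts in the barrier. As for the dispersion term, at B3LYP-D3(BJ)/def2-SVP, in electronic energy, the D3(BJ) dispersion term moves the barrier, counted from the minimum at the reactant end of the path, by 0.4 kcal/mol, which counts as about the same. And for the other end of the series, set against B3LYP-D3(BJ)/def2-SVP, ωB97M-V/def2-TZVP//B3LYP-D3(BJ)/def2-SVP raises the barrier, counted from the minimum at the reactant end of the path, by 1.9 kcal/mol, both in electronic energy in the gas phase.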